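`FC(F)(F)[C:4]([CH:2]=[C:5]=[O:6])=[O:7].[CH:1]#[CH:9]`

In the ketene partner, C4 carries the trifluoromethyl group and the carbonyl oxygen O7. Its neighbour C2 bears one hydrogen and is doubly bonded to the ketene carbon C5, which in turn holds O6. The other partner is the alkyne, with C1 and C9 joined by a triple bond and one hydrogen on each. The reaction as drawn is `FC(F)(F)[C:4]([CH:2]=[C:5]=[O:6])=[O:7].[CH:1]#[CH:9]>>FC(F)(F)[c:4]1[cH:2][c:5](=[O:6])[cH:9][cH:1][o:7]1`. As drawn, from left to right, this step is a [4+2] cycloaddition of an alpha-oxoketene with an alkyne to a 4H-pyran-4-one. Two bonds form, O7-C1 and C5-C9. The drawn product holds a six-membered ring.

From these structures one would expect the ketene carbon C5 to be strongly electrophilic and the carbonyl oxygen O7 to be a poor nucleophile. The forecaster reasoned that C9 would reach C5 first and that O7 would stay remote from C1 at the transition state. The oxygen bond should close only once the carbon bond was under way. Such uneven bond making should give a single saddle with a flat region behind it, and the forecaster pictured this as two stages through one saddle. The forecaster judged that the transition state would be central overall, the carbon bond well formed there and the oxygen bond barely started. The ketene carbon and the trifluoromethyl group should lower the cost, but the unactivated alkyne should resist distortion of its triple bond, so the forecaster expected these effects to pull the barrier in opposite directions.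

From here on, the level is B3LYP-D3(BJ)/def2-SVP in the gas phase and the energies are given in electronic energy, unless something else is named; a barrier is counted from the complex of the two partners. The charges are IAO charges and the bond orders are of Wiberg's kind, in the IAO basis. The bonds to watch along the path are O7-C1 and C5-C9. At 25% of the stretch of the path in which the bonds change the electronic energy at B3LYP-D3(BJ)/def2-SVP in the gas phase is 17.1 kcal/mol above the complex of the two partners, with O7-C1 at 2.26 Å (bond order 0.13), C5-C9 at 2.17 Å (0.25).

Where does the transition state lie? The transition state comes at 32% of the stretch of the path in which the bonds change. The blind forecast that the transition state would be central does not hold: the two forming bonds have made 24% of their change in bond order at the transition state, on average: by that measure (under 40% early, over 60% late) it is early; where it lies on the way, in per cent of the stretch, is another measure.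

How high is the transition state? The calculation gives a barrier of 23.8 kcal/mol in electronic energy above the complex of the two partners at ωB97M-V/def2-TZVP//B3LYP-D3(BJ)/def2-SVP in the gas phase. The path's own figure is a barrier of 17.8 kcal/mol in electronic energy above the complex of the two partners at B3LYP-D3(BJ)/def2-SVP in the gas phase. The blind forecast of 25.0 kcal/mol for the barrier in electronic energy above the complex of the two partners at B3LYP-D3(BJ)/def2-SVP in the gas phase came out 7.2 kcal/mol too high.

How do C5-C9 and O7-C1 compare along the path? C5-C9 reaches half of its change at 45% of the stretch of the path in which the bonds change, and O7-C1 reaches half of its change at 58% of that stretch. The blind forecast that C5-C9 would change before O7-C1 along the path has the numbers leaning in its favour: they put C5-C9 ahead, though not by enough on every measure for a firm call. As for the shape of the path, the forecast that the path would run in two stages does not hold: the path runs in one stage.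

Back on O7-C1 and C5-C9, at 75% of the stretch of the path in which the bonds change the electronic energy at B3LYP-D3(BJ)/def2-SVP in the gas phase is 15.2 kcal/mol below the complex of the two partners, with O7-C1 at 1.79 Å (bond order 0.76), C5-C9 at 1.61 Å (0.91). The point at 75% of that stretch is not the path's end: its energy stands 44.3 kcal/mol above the minimum at the product end of the path. The calculation finds a reaction energy in electronic energy between the minima at the two ends of the path at B3LYP-D3(BJ)/def2-SVP in the gas phase that comes to -59.5 kcal/mol.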